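What could the forecaster see, and what was hidden from it? It had the drawn structures, the list of bonds that change, and the method; it had no number at all. The reactant is `C[C:6](C)([C:4]#[N:1])[O:2][CH3:7]`, and it falls apart into `[O:2]=[CH2:7]` and `C[C:6](C)=[C:4]=[NH:1]`. H7 sits on the methoxy carbon C7 and ends up on the nitrile nitrogen N1. Read off the drawings, C7-H7 breaks, N1-H7 forms and O2-C6 breaks. C7-O2 rises to a double bond, C6-C4 rises to a double bond, and the triple bond C4-N1 drops to a double bond. The reacting atoms close a ring of six at the transition state.

The forecaster reasoned that a strong bond from carbon to hydrogen and a single bond from carbon to oxygen would have to be stretched in one motion. It reasoned that the nitrile nitrogen would have to bend before taking the hydrogen, and that nitriles should be poor partners for that reason. The forecaster judged the two fragments to be less stable than the ether, and it expected the saddle point to be displaced toward them. The two methyl groups on C6 were expected to give some help as the bond to oxygen lengthens. From all this a costly climb was expected, with a late transition state in which both breaking bonds would be stretched beyond their normal lengths.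

What has to be known before anything else is the geometry. The reference for the hydrogen's old bond is C7-H7 measuring 1.11 Å at the reactant end of the path, and the optimised saddle point has C7-H7 measuring 1.40 Å at the transition state. The forecast of 1.35 Å for C7-H7 was 0.05 Å too short, which counts as a hit. How about the bond from oxygen to the quaternary carbon? The starting structure shows O2-C6 measuring 1.42 Å at the reactant end of the path, and on top of the path stands O2-C6 measuring 2.02 Å at the transition state. On this second distance, the forecast of 1.95 Å for O2-C6 was 0.07 Å too short, which counts as a hit.

Lengths alone do not say how far a bond has come, and a definition is needed: by bond order is meant the Wiberg bond order in the IAO basis, by charge the IAO charge, at B3LYP-D3(BJ)/def2-SVP. With that settled, N1-H7 stands at 54% of its change in bond order at the transition state, and C7-H7 stands at 57% of its change in bond order. For the third bond, O2-C6 stands at 64% of its change in bond order. The calculation also finds that on average the three forming and breaking bonds stand at 58% of their change in bond order. As to where the saddle point lies, the blind forecast that the transition state would be late does not hold: the transition state is central.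

How high is the climb, and from where is it counted? The convention comes before the figure: the level is ωB97M-V/def2-TZVP//B3LYP-D3(BJ)/def2-SVP in the gas phase and the energies are given in electronic energy, unless something else is named; a barrier is counted from the minimum at the reactant end of the path. The end points of the path are separated by a reaction energy in electronic energy between the minima at the two ends of the path at ωB97M-V/def2-TZVP//B3LYP-D3(BJ)/def2-SVP in the gas phase that comes to 32.1 kcal/mol. The geometry's own method yields a barrier of 51.9 kcal/mol in electronic energy above the minimum at the reactant end of the path at B3LYP-D3(BJ)/def2-SVP in the gas phase. A second functional on the same structures returns a barrier of 63.9 kcal/mol in electronic energy above the minimum at the reactant end of the path at M06-2X/def2-TZVP//B3LYP-D3(BJ)/def2-SVP in the gas phase. The value to be judged is a barrier of 62.7 kcal/mol in electronic energy above the minimum at the reactant end of the path at ωB97M-V/def2-TZVP//B3LYP-D3(BJ)/def2-SVP in the gas phase. The blind forecast of 57.0 kcal/mol for the barrier in electronic energy above the minimum at the reactant end of the path at ωB97M-V/def2-TZVP//B3LYP-D3(BJ)/def2-SVP in the gas phase was 5.7 kcal/mol too low.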